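`Fc1c(F)c(F)c(/[CH:9]=[O+:7]/[BH3-:5])c(F)c1F`

A pentafluorophenyl ring and a single hydrogen sit on the reacting carbon C9 in `Fc1c(F)c(F)c(/[CH:9]=[O+:7]/[BH3-:5])c(F)c1F>>Fc1c(F)c(F)c([CH2:9][O:7][BH2:5])c(F)c1F`. The five fluorine atoms take every free position of that ring, including the two positions next to the ring carbon that bears C9. C9 is joined by a double bond to O7, and O7 is joined to B5, which carries three hydrogens, H5 among them. As drawn, O7 bears a formal positive charge and B5 a formal negative one. The reactant is one molecule: a pentafluorobenzaldehyde unit bound through its carbonyl oxygen to a borane unit. H5 moves within this molecule from boron to carbon: the B5-H5 bond breaks, the new H5-C9 bond forms, and C9-O7 drops to a single bond. The drawing fixes the connectivity at the two ends of the step and says nothing of the path between them. The product is an alkoxyborane in which C9 is now a saturated carbon bearing two hydrogens, B5 bears two hydrogens, and the formal charges on O7 and B5 are gone.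

31 reactions that we have computed ourselves make up a card (the numbers of one class's reactions, counted together) of this reaction's class: each is, as drawn, a hydride shift from boron to carbon in the Lewis adduct of a borane and a carbonyl compound; without exception they start from the adduct of an aldehyde whose formyl group stands on an aromatic ring, a propanal or 2-methylpropanal with an aromatic ring at position 2, or a ketone with an aromatic ring and a saturated carbon on its carbonyl carbon, and borane or dimethylborane, and have their barrier counted from that adduct, not from the free reactants; each holds 13 to 18 non-hydrogen atoms in all. All energies here are electronic, at ωB97M-V/def2-TZVP//B3LYP-D3(BJ)/def2-SVP in the gas phase, and a barrier is measured from the minimum at the reactant end of the path. From 10.1 kcal/mol to 13.5 kcal/mol run the middle eight tenths of the card's barriers; the median of all is 13.2 kcal/mol. The card checks itself: one member is left out and estimated by the median of the rest, and so each in turn; the mean miss is 1.3 kcal/mol, and 71% of the members are met within two kcal/mol. Left out in its turn, this reaction is given 13.1 kcal/mol. Computed for this reaction itself, the barrier is 13.4 kcal/mol. Held against the range that eight in ten of the card's barriers fill, this barrier lies at its upper edge, within 0.1 kcal/mol of that end. 0.3 kcal/mol too low: so the estimate came out, a miss smaller than the card's mean error of 1.3 kcal/mol. At the saddle point, H5-C9 measures 1.93 Å to 2.16 Å in eight of ten of the card's reactions, 2.07 Å by the card's estimate and 2.02 Å in the calculation; B5-H5 measures 1.24 Å to 1.26 Å in eight of ten of the card's reactions, 1.24 Å by the card's estimate and 1.25 Å in the calculation.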